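The groups at the reacting atoms can be read straight off the drawing: `O=[N+]([O-])c1cccc(/[CH:7]=[CH:3]/[CH2:6][N:4]=[N+:5]=[N-:2])c1>>O=[N+]([O-])c1cccc([C@H:7]([N:2]=[N+:5]=[N-:4])[CH:3]=[CH2:6])c1`. The step drawn here, read from left to right, is a [3,3]-sigmatropic shift of an allylic azide (Winstein rearrangement). In the starting molecule, C7 carries one hydrogen and a benzene ring, and the ring bears a nitro group meta to C7. C7 is joined to C3 by a double bond, drawn trans, so this double bond sits directly on the ring. C3 carries one hydrogen and a single bond to C6. C6 is a methylene carbon, and the azide group is attached to it through N4. The azide chain runs from N4 through the central atom N5, with its formal plus charge, to the end atom N2, with its formal minus charge.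

The N4-C6 bond breaks and the N2-C7 bond forms. The azide group is therefore attached at the other end of the three-carbon unit, and through its other end atom. The C3-C7 double bond drops to a single bond, and the C6-C3 bond rises to a double bond. In the product, C6 is the methylene end of a vinyl group on C7, and N4 is the end atom of the azide chain, with the formal minus charge. C7 now has four different partners: hydrogen, the benzene ring, N2 and C3. It is drawn with one defined handedness.

A solvent model enters by single points alone, on the geometries optimised in the gas phase; every barrier is taken from the reactant at its lowest located minimum; the barriers told here are electronic energies, all at B3LYP-D3(BJ)/def2-SVP. This step's barrier stands at 25.8 kcal/mol in the gas phase and at 23.8 kcal/mol in a conductor-like polarizable continuum model of acetonitrile; the shift with the change of medium is -2.0 kcal/mol. In the class as counted, 140 steps, the barrier shifts by a median of -1.7 kcal/mol, in eight of ten steps by -2.6 kcal/mol to -0.7 kcal/mol; this step belongs to those counted and lies within that span. Where a further step of this class comes in, the estimate of the barrier in the conductor-like model of acetonitrile is the value in the gas phase less 1.7 kcal/mol, plus or minus 1.0 kcal/mol (so far does the span reach from its median); the margin speaks of the shift alone and leaves open whether the continuum model is right; the margin of this class is larger than half of its median shift (1.0 kcal/mol against 1.7 kcal/mol): in eight of ten counted steps the barrier shifts the same way, by -2.6 kcal/mol at one end and -0.7 kcal/mol at the other. On the present step 25.8 kcal/mol less 1.7 kcal/mol comes out at 24.1 kcal/mol, while the conductor-like model of acetonitrile gives 23.8 kcal/mol, so that 0.3 kcal/mol lies between the two, inside the margin; without the 1.7 kcal/mol of the rule the gap is 2.0 kcal/mol.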